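Notes to self: groups at the reacting atoms, straight off the drawing: `COC(=O)[C@@:4]12C[C@@H](c3ccsc3)[C@@H:5]([CH:7]=[CH:6]1)[O:8][C:9]2=O>>COC(=O)[C:4]1=[CH:6][CH:7]=[CH:5][C@H](c2ccsc2)C1.O=[C:9]=[O:8]`. The reactant is `COC(=O)[C@@:4]12[CH:6]=[CH:7][C@@H:5]([O:8][C:9]1=O)[C@H](c1ccsc1)C2`. C4 is a bridgehead carbon with four carbon neighbours: the carbonyl carbon of the methyl ester group, the lactone carbonyl carbon C9, the alkene carbon C6 and a methylene carbon. It carries no hydrogen. C5 is the other bridgehead. It carries one hydrogen and is bonded to the lactone oxygen O8, the alkene carbon C7 and a ring carbon bearing a thienyl group. That group is attached through a carbon one atom removed from its sulfur. So the ester group sits directly on a reacting atom, while the thienyl group sits one carbon away from C5. Three bridges of two atoms each join C4 and C5: C6 and C7 as the alkene, C9 and O8 as the lactone, and the methylene carbon with the thienyl-bearing carbon as the saturated bridge. C6 and C7 carry one hydrogen each, and C9 has its carbonyl oxygen besides O8. The products are `COC(=O)C1=CC=C[C@H](c2ccsc2)C1` and `O=C=O`.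

As drawn, from left to right, this step is a retro-Diels-Alder loss of carbon dioxide from the bicyclic adduct of a 2-pyrone and an alkene.

Two bonds break, C4-C9 and C5-O8. Both tie the lactone bridge to a bridgehead, so C9 leaves with O8 and its carbonyl oxygen as carbon dioxide. The drawing shows no new bond between separate atoms. The remaining changes are changes of bond order. C4-C6 rises to a double bond, and C7-C5 rises to a double bond. C6-C7 drops to a single bond, and O8-C9 rises to a double bond. The alkene of the reactant has thus become the middle of a diene running from C4 through C6 and C7 to C5. The saturated bridge stays as drawn and closes the six-membered carbocycle of the product. In that product the ester group stands on the diene end C4, the other diene end C5 carries one hydrogen, and the thienyl-bearing carbon stands next to C5 and remains a stereocentre.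

Energies are electronic, at B3LYP-D3(BJ)/def2-SVP in the gas phase, counted from the minimum at the reactant end of the path; how far a bond has come means the share made of its change in Wiberg bond order between the path's two ends. This step's barrier is 28.6 kcal/mol and its reaction energy -14.4 kcal/mol. At the saddle point C4-C9 measures 1.84 Å (bond order 0.54) and C5-O8 measures 2.13 Å (bond order 0.29). At the saddle point the two breaking bonds have come 54% of their way on the mean; its class, 246 steps computed alike, has a median of 54%, with eight of ten from 53% to 55%: this step lies at that median. Of these steps the half with a reaction energy of -9.5 kcal/mol or under has its saddle points at a median of 54%, the other half at 54%: within a point of each other: in this class the two halves do not part; this step is of the more downhill half. Three classes computed alike, in the order of their median reaction energies, each with that median and with the median of how far the bonds have come at its saddle points: 207 steps of the kind an addition of a singlet carbene to an alkyne (a cyclopropene forms): -55.8 kcal/mol, 27%; this step's own class, 246 steps: -9.5 kcal/mol, 54%; 47 steps of the kind an addition of a carboxylic acid to a carbodiimide over a ring of six, giving the O-acylisourea: -5.9 kcal/mol, 48%. Over the steps of this step's class the bond in C4-C9's place is the further along at the saddle point in 0 of every 100, the one in C5-O8's place in 100; in 0 the two are level or no call can be made; in this step C5-O8 is the further along. Within one point of the median of this step's class: there lie eight of ten or more of its steps, and so much a next step of the class has to allow for. With the geometries unchanged, a better level, ωB97M-V/def2-TZVP, gives this step a barrier of 35.7 kcal/mol and a reaction energy of -10.1 kcal/mol.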